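Note to self: how high is the barrier when this methyl radical adds to the ring, and where do the two sides of the step stand against each other?

The reaction as drawn: `C12CCCCC=1N(C(N)=C([C@H]2c1c([cH:4][cH:1]c2c1cccc2)OC)C#N)c1ccc(cc1)S(=O)(N)=O.[CH3:2]>>C1(=C(N(C2CCCCC=2[C@@H]1C1=c2ccccc2=[CH:1][C@@H:4]([C]1OC)[CH3:2])c1ccc(S(N)(=O)=O)cc1)N)C#N`. As drawn, the step is an addition of a small carbon radical to a carbon of a six-membered aromatic ring.

Reading the labels: C2 is the radical carbon, and C4 is a ring carbon bearing one hydrogen. C4 has two ring neighbours, C1 and the carbon that carries the methoxy group. C1 also bears one hydrogen and is bonded to a carbon shared by the two fused rings. Next to the methoxy carbon sits the ring carbon carrying the substituent with the cyano group, the amino group and the sulfonamide-bearing aryl ring. One bond forms as drawn, C4-C2, and none breaks. In the product, C4 carries a hydrogen and the methyl group, C4-C1 is drawn as a single bond, and the unpaired electron is drawn on the methoxy carbon.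

So, two geometry questions. How far apart are C4 and C2 at the saddle point, and what does C4-C1 look like there? The calculation gives C4-C2 at 2.19 Å at the transition state, with a C4-C1 distance of 1.39 Å at the saddle point. For the ring bond, the two sides give C4-C1 measuring 1.36 Å in the path's first minimum and C4-C1 measuring 1.49 Å at the end of the path. The new bond shows C4-C2 at 1.55 Å in the path's last minimum.

Now the energies: the scale is gas-phase electronic energy, from the isolated molecules. The source of both geometries and energies is OrbMol v2, a neural network potential. This step has a barrier that comes to 7.3 kcal/mol. And the two sides against each other? The balance of the step is a reaction energy that comes to -19.2 kcal/mol between the isolated, relaxed molecules of the two sides. The path was traced from one starting conformer. The potential stands in for ωB97M-V in def2-TZVPD. To agree with DFT on like steps, the energy of the separated reactants was raised by four tenths of a kcal/mol.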